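Let us put on the board what the forecaster could see, and what not. It saw the two reactants, `N[C:6](O)=[O:9]` and `C=[CH:4][O:3]C`, the product `C=[CH:4][O:9][C:6](N)(O)[O:3]C`, and the list of bonds that change. It saw no energy, no length and no bond order from any calculation.

We read the drawn structures ourselves. O3 is the methoxy oxygen of the vinyl ether and is bonded to the vinyl carbon C4. C6 is the carbon of the carbamic acid that bears the amino group, the hydroxy group and the doubly bonded O9. Set beside the product, O3-C6 forms, C4-O9 forms and C4-O3 breaks. C6-O9 drops to a single bond. The four reacting atoms C4, O3, C6 and O9 make a ring of four at the saddle point.

Now the forecaster's reasoning. The forecaster reasoned that orbital alignment in a ring of this size would be poor. It thought that C4 would accept O9 only with difficulty, since it held that conjugation with the neighbouring double bond should strengthen the bond from C4 to O3. The forecaster argued that the amino and hydroxy groups should push electron density toward C6 and make it a reluctant electrophile. The forecaster concluded that the barrier should be very high. The forecaster judged that the product should lie close in energy to the reactants, and with bond making and bond breaking coupled it expected a central transition state. It pictured the breaking bond as strongly stretched, and it expected the new bond from O3 to C6 to be somewhat shorter than that.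

We turn to the geometry at the saddle point, where the calculation gives lengths of 1.59 Å for O3-C6 and 1.81 Å for C4-O9 and 1.72 Å for C4-O3 at the transition state. Before we speak of bond orders we fix the terms: bond orders are Wiberg bond orders in the IAO basis and charges are IAO charges, at B3LYP-D3(BJ)/def2-SVP on the data set's geometries. For the two new bonds the calculation gives a bond order of 0.64 for O3-C6 at the transition state and a bond order of 0.48 for C4-O9. The breaking bond and the former carbonyl bond show a bond order of 0.54 for C4-O3 and a bond order of 1.19 for C6-O9. On how far each has come: O3-C6 has made 67% of its change in bond order, and C4-O9 has made 47% of its change in bond order. For the breaking bond, C4-O3 has made 48% of its change in bond order. Over the ring, on average the three forming and breaking bonds stand at 54% of their change in bond order.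

How high does this saddle point stand? For the energies we agree on one convention: the level is B3LYP-D3/TZVP in the gas phase and the energies are given in electronic energy, unless something else is named; a barrier is counted from the separate reactants, each as the data set optimised it on its own. The energies are the RGD1 data set's own, at B3LYP-D3/TZVP; the set assigned the saddle point to this reaction with a trained classifier and reports no path followed from it at a DFT level; bond orders and charges are ours, at B3LYP-D3(BJ)/def2-SVP on the data set's geometries. The calculation gives a barrier of 69.4 kcal/mol in electronic energy at B3LYP-D3/TZVP in the gas phase (above the separate reactants, each as the data set optimised it on its own). Between the two sides it gives a reaction energy of 10.0 kcal/mol in electronic energy at B3LYP-D3/TZVP in the gas phase (between the molecules of the two sides, each as the data set optimised it on its own). At this level the calculation puts the product higher than the forecaster's guess of an energy close to that of the reactants. For the way back it gives a reverse barrier of 59.4 kcal/mol in electronic energy at B3LYP-D3/TZVP in the gas phase (above the product as the data set optimised it on its own).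

Now we go through the board item by item. On the height: the blind forecast of 52.0 kcal/mol for the barrier in electronic energy at B3LYP-D3/TZVP in the gas phase (above the separate reactants, each as the data set optimised it on its own) came out 17.4 kcal/mol too low. On the look of the saddle point: the blind forecast that the transition state would be central holds: this is a central transition state. On the new bond to C6: the blind forecast of 1.85 Å for O3-C6 at the transition state came out 0.26 Å too long. On the bond that breaks: the forecast of 1.95 Å for C4-O3 came out 0.23 Å too long.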